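`F[C:2](=[CH2:1])[CH2:5][CH2:7][C:4](F)=[CH2:6]`

A: Start with the bonds. C1-C6 forms and C5-C7 breaks. That is the whole of the sigma bookkeeping in `F[C:2](=[CH2:1])[CH2:5][CH2:7][C:4](F)=[CH2:6]`.

B: And the pi bonds as drawn?

A: C1-C2 drops to a single bond and C4-C6 drops to a single bond. C2-C5 rises to a double bond, and C7-C4 rises to a double bond. The product is `F[C:2]([CH2:1][CH2:6][C:4](F)=[CH2:7])=[CH2:5]`.

B: Strip the labels and I read `C=C(F)CCC(=C)F` on both sides. Each of C2 and C4 carries a fluorine, on the left and on the right of the arrow.

A: Yes, the molecule turns into itself with the carbon atoms in new roles. The methylene ends C1 and C6 become the inner chain, and C5 and C7 become the new methylene ends.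

B: Which atoms take part at the saddle point?

A: C1, C2, C5, C7, C4 and C6, so the reacting atoms form a ring of six, and the calculation finds it as a chair.

B: Then my questions. Where on the path does the transition state lie? How far has each of the two sigma bonds come there? Do the bonds change in one go or with a pause between? And how high is the barrier?

A: Two conventions, then we walk. For the bonds, bond orders are Wiberg bond orders in the IAO basis. For the energies, energies are given in electronic energy at B3LYP-D3(BJ)/def2-SVP in the gas phase, unless something else is named, and a barrier is counted from the minimum at the reactant end of the path.

B: Take the reactant end. What I want to see is the distance between the two methylene ends and the state of the inner bond.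

A: The calculation gives that at 2% of the stretch of the path in which the bonds change the electronic energy at B3LYP-D3(BJ)/def2-SVP in the gas phase is 14.1 kcal/mol above the minimum at the reactant end of the path, with C1-C6 at 2.56 Å (bond order 0.06), C5-C7 at 1.59 Å (0.93).

B: Now the top. Where is it?

A: According to the calculation, the transition state comes at 50% of the stretch of the path in which the bonds change, and judged by how far the bond changes have come, the transition state is central.

B: And the two sigma bonds at that place?

A: There C5-C7 and C1-C6 are about equally far along at the transition state. Looking at each bond by itself, C1-C6 is half changed at 50% of the stretch of the path in which the bonds change, and C5-C7 is half changed at 50% of that stretch.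

B: Any pause on the way?

A: The calculation finds that along the path the bonds change in one stage.

B: The height, then.

A: The calculation gives a 35.3 kcal/mol barrier in electronic energy above the minimum at the reactant end of the path at B3LYP-D3(BJ)/def2-SVP in the gas phase. On the same geometries it gives a 40.2 kcal/mol barrier in electronic energy above the minimum at the reactant end of the path at ωB97M-V/def2-TZVP//B3LYP-D3(BJ)/def2-SVP in the gas phase.

B: Finish at the product end. Look at the same two atom pairs again, C1 with C6 and C5 with C7.

A: The calculation gives that at 98% of the stretch of the path in which the bonds change the electronic energy at B3LYP-D3(BJ)/def2-SVP in the gas phase is 14.1 kcal/mol above the minimum at the reactant end of the path, with C1-C6 at 1.59 Å (bond order 0.93), C5-C7 at 2.56 Å (0.06).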